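`O=[C:1]=[N:3][CH:8]1[O:5][CH2:4]1`

Look at the ring in which the bonds change: at the saddle point of this step the reacting atoms C1, N3, C8, O5, C4 and H4 form a ring of six atoms, and the reaction as drawn is `O=[C:1]=[N:3][CH:8]1[O:5][CH2:4]1>>O=[CH:1]/[N:3]=[CH:8]\[CH:4]=[O:5]`.

What do you see on the left? A three-membered ring of C8, O5 and C4, with an isocyanate group attached to C8 through N3. And what has to happen to reach the right side? H4 leaves C4 and ends up on C1, so C4-H4 breaks and C1-H4 forms. C8-O5 breaks too, and that opens the three-membered ring. C4-O5 rises to a double bond, C8-N3 rises to a double bond, and C1-N3 drops to a single bond.

Where do the structures come from? The saddle point and the minima on both sides were optimised at B3LYP-D3(BJ)/def2-SVP in the gas phase, and every other level you meet here is a single point on those geometries. That leaves you with some open questions. How high is the barrier at the geometry's own level? What do the other levels give on those structures? How far do the numbers differ from level to level?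

What follows is electronic energy at B3LYP-D3(BJ)/def2-SVP in the gas phase wherever nothing else is named, with each barrier counted from the minimum at the reactant end of the path. You start from a barrier in electronic energy above the minimum at the reactant end of the path at B3LYP-D3(BJ)/def2-SVP in the gas phase that comes to 51.4 kcal/mol. Now the single points. The calculation next offers a barrier in electronic energy above the minimum at the reactant end of the path at M06-2X/def2-TZVP//B3LYP-D3(BJ)/def2-SVP in the gas phase that comes to 63.2 kcal/mol. Beside it stands a barrier in electronic energy above the minimum at the reactant end of the path at ωB97M-V/def2-TZVP//B3LYP-D3(BJ)/def2-SVP in the gas phase that comes to 57.5 kcal/mol.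

What about the two ends of the path? Here you begin with a 1.0 kcal/mol reaction energy in electronic energy between the minima at the two ends of the path at B3LYP-D3(BJ)/def2-SVP in the gas phase. The next single point brings a 7.3 kcal/mol reaction energy in electronic energy between the minima at the two ends of the path at M06-2X/def2-TZVP//B3LYP-D3(BJ)/def2-SVP in the gas phase. The last one brings a 3.3 kcal/mol reaction energy in electronic energy between the minima at the two ends of the path at ωB97M-V/def2-TZVP//B3LYP-D3(BJ)/def2-SVP in the gas phase.

Now return to the barrier, and take the levels in the same order. How far does each one stand from the geometry's own level? Set against B3LYP-D3(BJ)/def2-SVP, M06-2X/def2-TZVP//B3LYP-D3(BJ)/def2-SVP raises the barrier, counted from the minimum at the reactant end of the path, by 11.7 kcal/mol, both in electronic energy in the gas phase. Set against B3LYP-D3(BJ)/def2-SVP, ωB97M-V/def2-TZVP//B3LYP-D3(BJ)/def2-SVP raises the barrier, counted from the minimum at the reactant end of the path, by 6.1 kcal/mol, both in electronic energy in the gas phase.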